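As a synthetic chemist, I want to know one thing about this ring closure: what does a methoxycarbonyl group on the diazo carbon do to the barrier?

With the ester group in place, the reaction is `COC(=O)[CH:6]=[N+:2]=[N-:8].COC(OC)[C:4]#[CH:1]>>COC(=O)[C@@H:6]1[N:2]=[N:8][C:4](C(OC)OC)=[CH:1]1`. With a hydrogen in that position, it is `[CH2:6]=[N+:2]=[N-:8].COC(OC)[C:4]#[CH:1]>>COC(OC)[C:4]1=[CH:1][CH2:6][N:2]=[N:8]1`. The alkyne `[CH:1]#[C:4]C(OC)OC` is the same in both, and the two reactions differ at C6 alone. C6 is no bystander, because it gains a bond: C6-C1 forms, N8-C4 forms, and a ring of five atoms closes. C6-N2 drops to a single bond. C1-C4 is a triple bond in the alkyne and a double bond in the ring. C4 carries the carbon with the two methoxy groups, and C1 carries a hydrogen.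

That leaves several questions for the bench chemist. How high is the barrier in each member? What does the ester group do at C6, the atom that carries it? What happens at N8, at the other end of the diazo unit? How evenly do the two new bonds come in, and where does the step end?

Unless the sentence names something else, read every energy as electronic energy at ωB97M-V/def2-TZVP on geometries from B3LYP-D3(BJ)/def2-SVP in the gas phase and every barrier as measured from the separated molecules. On the barrier, from the hydrogen member to the methoxycarbonyl member the barrier in electronic energy above the separated molecules at ωB97M-V/def2-TZVP//B3LYP-D3(BJ)/def2-SVP in the gas phase goes up by 2.5 kcal/mol, from 14.9 kcal/mol to 17.4 kcal/mol.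

Now to the transition states. The charges are IAO charges and the bond orders are of Wiberg's kind, in the IAO basis, at B3LYP-D3(BJ)/def2-SVP. The transition state is early in both members. In the methoxycarbonyl member the ester carbonyl is s-trans, with its oxygen on the side of its bond to C6 away from the double bond C6-N2.

C6 is the place to start, as the atom that bears the change. The charge on C6 at the transition state of the hydrogen member, -0.29 e, is more negative than that at the transition state of the methoxycarbonyl member, -0.17 e.

N8 takes the other new bond. The charge on N8 at the transition state of the hydrogen member, -0.09 e, is more negative than that at the transition state of the methoxycarbonyl member, -0.05 e.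

The alkyne carbons and the progress of the new bonds come next, and here the two members are about the same in the mean share of their change in bond order that the two forming bonds have made, the charge on C1 and the charge on C4, all at the transition state.

How evenly do C6-C1 and N8-C4 change? The synchronicity at the transition state of the methoxycarbonyl member, 0.88, is larger than that at the transition state of the hydrogen member, 0.81.

The step ends at the ring products `COC(=O)[C@H]1C=C(C(OC)OC)N=N1` and `COC(OC)C1=CCN=N1`. The reaction energy in electronic energy between the separate, relaxed molecules of the two sides at ωB97M-V/def2-TZVP//B3LYP-D3(BJ)/def2-SVP in the gas phase for the methoxycarbonyl member, -49.4 kcal/mol, is higher than that for the hydrogen member, -58.7 kcal/mol.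

One last look goes to the method behind the geometries. The barrier in electronic energy above the separated molecules at B3LYP-D3(BJ)/def2-SVP in the gas phase for the hydrogen member, 11.5 kcal/mol, is lower than that for the methoxycarbonyl member, 13.8 kcal/mol.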